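`CO/[CH:9]=[CH:2]\[CH:7]=[CH2:3].O=C[CH:6]=[CH2:4]`

Six carbons make up the ring in which the bonds change at the saddle point: C9, C2, C7 and C3 from one molecule, C6 and C4 from the other. The four-carbon partner is `CO/[CH:9]=[CH:2]\[CH:7]=[CH2:3]`, with a methoxy group on C9. The two-carbon partner is `O=C[CH:6]=[CH2:4]`, with the aldehyde group on C6. The product is `CO[C@H:9]1[CH:2]=[CH:7][CH2:3][C@H:6](C=O)[CH2:4]1`, a cyclohexene.

Reading the drawn structures, C3-C6 forms and C9-C4 forms, so the two ends of the four-carbon chain are tied to the two alkene carbons. C3-C7 drops to a single bond, and C2-C9 drops to a single bond. C6-C4 drops to a single bond as well. C7-C2 rises to a double bond, and it is the one double bond left in the product ring. The methoxy carbon C9 is joined to the methylene carbon C4, while the aldehyde-bearing C6 is joined to C3. The transition state has the endo shape, and the four-carbon chain is s-cis in it.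

The saddle point and the minima on both sides were optimised at B3LYP-D3(BJ)/def2-SVP in the gas phase. The other levels are single points on those structures. A chemist who picks up a barrier for this step wants to know what stands behind the number. How high is the barrier at the geometry's own level? What does each of the other levels give for the same saddle point? What is the share of the dispersion term?

A word on conventions comes before any energy: barriers are counted from the separated molecules; unless something else is named they are given in electronic energy, in the gas phase, at B3LYP-D3(BJ)/def2-SVP.

For the climb to the six-membered ring of reacting atoms, keeping the structures of the saddle point and of the minima on both sides as B3LYP-D3(BJ)/def2-SVP gave them, the barrier in electronic energy above the separated molecules in the gas phase is 13.6 kcal/mol at B3LYP-D3(BJ)/def2-SVP, 23.8 kcal/mol at B3LYP/def2-SVP, 19.4 kcal/mol at M06-2X/def2-TZVP and 17.6 kcal/mol at ωB97X-D/def2-SVP.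

The energy of the whole step is a separate matter. At the geometry's own level the calculation finds a reaction energy in electronic energy between the separate, relaxed molecules of the two sides at B3LYP-D3(BJ)/def2-SVP in the gas phase that comes to -40.7 kcal/mol. Leaving out the dispersion term gives a reaction energy in electronic energy between the separate, relaxed molecules of the two sides at B3LYP/def2-SVP//B3LYP-D3(BJ)/def2-SVP in the gas phase that comes to -32.8 kcal/mol. Next comes a reaction energy in electronic energy between the separate, relaxed molecules of the two sides at M06-2X/def2-TZVP//B3LYP-D3(BJ)/def2-SVP in the gas phase that comes to -41.1 kcal/mol. The remaining single point has a reaction energy in electronic energy between the separate, relaxed molecules of the two sides at ωB97X-D/def2-SVP//B3LYP-D3(BJ)/def2-SVP in the gas phase that comes to -48.7 kcal/mol.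

Now the shifts in the barrier, each set against the geometry's own level and taken in the same order. As for the dispersion term, at B3LYP-D3(BJ)/def2-SVP, in electronic energy, the D3(BJ) dispersion term lowers the barrier, counted from the separated molecules, by 10.2 kcal/mol. Then, in electronic energy in the gas phase, the change from B3LYP-D3(BJ)/def2-SVP to M06-2X/def2-TZVP//B3LYP-D3(BJ)/def2-SVP raises the barrier, counted from the separated molecules, by 5.8 kcal/mol. Finally, in electronic energy in the gas phase, the change from B3LYP-D3(BJ)/def2-SVP to ωB97X-D/def2-SVP//B3LYP-D3(BJ)/def2-SVP raises the barrier, counted from the separated molecules, by 4.0 kcal/mol.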